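Notes to self on this step, labels checked twice.

Bonds to make, read off `COC(=O)[N-:6][N+:1](C)=[CH2:2].C=CC[CH:9]=[CH2:7]>>C=CC[C@H:9]1[CH2:2][N:1](C)[N:6](C(=O)OC)[CH2:7]1`: C2-C9 and N6-C7. C2-N1 drops to a single bond, and C9-C7 drops to a single bond. As drawn, from left to right, this step is a 1,3-dipolar cycloaddition of an azomethine imine to an alkene.

Reading the left side: C2 is a methylene end, double-bonded to N1, and N1 carries the formal positive charge and a methyl group. N6 sits on N1, carries the formal negative charge and bears the methyl ester group. So the reacting unit is the three-atom chain C2, N1, N6, with C2 and N6 as its two ends. On the alkene partner, C7 is the methylene end and C9 carries the allyl group. The double bond inside that allyl group is drawn alike on both sides, so it stays unchanged as drawn.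

Pairing as drawn: C2 goes to C9, and N6 goes to C7. Going round the new ring gives C9, C2, N1, N6, C7, and the nitrogen-nitrogen bond stays in place. The product `C=CC[C@H:9]1[CH2:2][N:1](C)[N:6](C(=O)OC)[CH2:7]1` holds a five-membered ring with its two nitrogens adjacent, the allyl group still on it, and both nitrogens neutral as drawn. The methyl group stays on N1 and the ester group on N6. C7 ends up as a ring methylene between C9 and N6, and C2 ends up as a ring methylene between C9 and N1. C9 becomes the stereocentre of the product, drawn with one fixed configuration. The transition state on this path is the endo one.

Conventions before any numbers. Energies are given in electronic energy at B3LYP-D3(BJ)/def2-SVP in the gas phase and a barrier is counted from the complex of the two partners, unless something else is named. Also, the bond orders are of Wiberg's kind, in the IAO basis and the charges are IAO charges.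

Now the distances C2-C9 and N6-C7. 2% into the stretch of the path in which the bonds change, the electronic energy at B3LYP-D3(BJ)/def2-SVP in the gas phase stands at 4.6 kcal/mol above the complex of the two partners; C2-C9 is 2.94 Å long (bond order 0.05), N6-C7 is 2.68 Å long (0.05).

Where does the transition state lie? The transition state lies at 49% of the stretch of the path in which the bonds change.

How high is it? The calculation finds a barrier that comes to 10.1 kcal/mol in electronic energy above the complex of the two partners at B3LYP-D3(BJ)/def2-SVP in the gas phase. Beside that stands a barrier that comes to 13.7 kcal/mol in electronic energy above the complex of the two partners at ωB97M-V/def2-TZVP//B3LYP-D3(BJ)/def2-SVP in the gas phase.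

How far apart are C2 and C9, and N6 and C7, at the saddle point? 49% into the stretch of the path in which the bonds change, the electronic energy at B3LYP-D3(BJ)/def2-SVP in the gas phase stands at 10.1 kcal/mol above the complex of the two partners; C2-C9 is 2.27 Å long (bond order 0.32), N6-C7 is 2.26 Å long (0.28).

Is that transition state early or late? Early or late is judged here by the bond orders: on average the two forming bonds have come 31% of their way at the transition state (early under 40%, late over 60%), which makes it early; the place on the way, in per cent of the stretch, is a second measure. The path runs in one stage.

Back to C2-C9 and N6-C7. 100% into the stretch of the path in which the bonds change, the electronic energy at B3LYP-D3(BJ)/def2-SVP in the gas phase stands at 28.0 kcal/mol below the complex of the two partners; C2-C9 is 1.59 Å long (bond order 0.95), N6-C7 is 1.63 Å long (0.89). From the point at 100% of that stretch the energy has 13.3 kcal/mol yet to fall to the minimum at the product end of the path. The step as a whole carries a reaction energy of -41.3 kcal/mol in electronic energy between the minima at the two ends of the path at B3LYP-D3(BJ)/def2-SVP in the gas phase.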